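Which atoms of these two molecules join, and what does each of them carry?

Start with what sits at those atoms in the drawing: `[cH:5]1[cH:9][n:4][n:8][cH:1][n:10]1.COC(=O)[C:3](CO)=[CH2:11]>>COC(=O)[C@@:3]1(CO)[C@H:9]2[CH:5]=[N:10][C@H:1]([N:8]=[N:4]2)[CH2:11]1`.

The step drawn here, read from left to right, is a Diels-Alder reaction of an azine with an alkene.

The azine is `[cH:5]1[cH:9][n:4][n:8][cH:1][n:10]1`, a six-membered ring of three carbons and three nitrogens, with N4 and N8 adjacent. Its reacting atoms are C9 and C1, each carrying one hydrogen. C9 has N4 and C5 as ring neighbours, and C1 lies between N8 and N10. The alkene is `[CH2:11]=[C:3](CO)C(=O)OC`. Its C11 end is a methylene end, and its C3 end carries a methyl ester group and a hydroxymethyl group. The product `COC(=O)[C@:3]1(CO)[CH2:11][C@@H:1]2[N:10]=[CH:5][C@H:9]1[N:4]=[N:8]2` is a single bicyclic molecule with C9 and C1 as bridgeheads, linked by three bridges of two atoms each: N4 and N8, C5 and N10, C3 and C11. C9-C3 and C1-C11 are the new bonds, and no drawn bond is lost. C3-C11 drops to a single bond, as do C9-N4, N8-C1, C5-C9 and C1-N10. N4-N8 rises to a double bond, and C5-N10 rises to a double bond. C3 ends up bonded to four carbons: the ester carbon, the hydroxymethyl carbon, C9 and C11.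

The comparison is of electronic energies in the gas phase; by reaction energy is meant the difference between the separate, relaxed molecules of the two sides; both levels are run on one set of geometries, from B3LYP-D3(BJ)/def2-SVP.

At B3LYP/def2-SVP this step's reaction energy is -4.0 kcal/mol; at B3LYP-D3(BJ)/def2-SVP it is -14.5 kcal/mol: the reaction energy shifts by -10.5 kcal/mol.

Among the 586 steps counted for this class, the shift has its median at -10.4 kcal/mol; -12.3 kcal/mol to -8.6 kcal/mol holds eight of ten; among those counted, this step lies inside that span.

As to a further step of the class, take 10.4 kcal/mol off the value at B3LYP/def2-SVP, and the result estimates that step's reaction energy at B3LYP-D3(BJ)/def2-SVP, with a margin of 1.9 kcal/mol, that span's farthest reach from its median; what the margin covers is the shift's spread among the counted steps, not the error of either level.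

Worked on this step, -4.0 kcal/mol less 10.4 kcal/mol makes -14.4 kcal/mol; at B3LYP-D3(BJ)/def2-SVP the calculation gives -14.5 kcal/mol; the difference, 0.1 kcal/mol, is inside the margin.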